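`C/[CH:5]=[CH:6]\[CH2:4][SiH3:9]`

What sits on the reacting atoms? A silyl group, silicon Si9 with three hydrogens, is attached to the methylene carbon C4 of `C/[CH:5]=[CH:6]\[CH2:4][SiH3:9]`. C4 is bonded to C6, a carbon with one hydrogen, and C6 is joined by the double bond to C5. C5 carries one hydrogen and the methyl group. The double bond is drawn cis, with the methyl group and C4 on the same side of it. The reactant has no stereocentre.

The whole change as drawn is `C/[CH:5]=[CH:6]\[CH2:4][SiH3:9]>>C[C@@H:5]([CH:6]=[CH2:4])[SiH3:9]`. The step drawn here, read from left to right, is a 1,3-silyl shift of an allylsilane.

Which bonds change, and between which atoms? The three carbons C4, C6 and C5 form a chain, and silicon starts on one end of it and finishes on the other. Si9-C4 breaks. Si9-C5 forms. C4-C6 rises to a double bond, and C6-C5 drops to a single bond. Silicon keeps its three hydrogens, every carbon keeps its hydrogens, and the methyl group takes part in none of these bond changes. Reactant and product are therefore isomers.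

What is new in the product? The molecule `[CH2:4]=[CH:6][C@H:5](C)[SiH3:9]` has a terminal double bond between C4 and C6, and C4 is now a methylene end with two hydrogens and no silicon. C5 now bears four different groups: silyl, methyl, vinyl and hydrogen. That makes C5 a stereocentre, and the product is drawn as one of its two mirror forms.

Electronic energies in the gas phase, barriers from the reactant at its lowest located minimum; both levels on geometries from B3LYP-D3(BJ)/def2-SVP. -1.5 kcal/mol: by so much this step's barrier moves from B3LYP-D3(BJ)/def2-SVP, 51.8 kcal/mol, to B3LYP-D3(BJ)/def2-TZVP, 50.3 kcal/mol. Over 34 steps of the class, computed alike, that change has a median of -1.3 kcal/mol; its middle eight tenths run from -1.6 kcal/mol to -1.1 kcal/mol: this step lies inside that span. A next step of this class computed alike: its barrier at B3LYP-D3(BJ)/def2-SVP plus the class's median, give or take 0.3 kcal/mol, is what to expect at B3LYP-D3(BJ)/def2-TZVP: it held in eight of ten or more of these steps. For this step too the sum came within the allowance: 50.5 kcal/mol, 0.2 kcal/mol from its barrier at B3LYP-D3(BJ)/def2-TZVP.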